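Student: Can you take me along the path of this reaction, from the two partners to the new ring?

Tutor: Gladly, and we will go slowly. Start at the reactant end, with the two molecules as they are drawn, and keep your eye on the labels. Here is the whole reaction: `c1csc([C:1]#[N+:6][O-:4])c1.CC[C:5]#[C:3]C>>CC[c:5]1[c:1](-c2cccs2)[n:6][o:4][c:3]1C`

As drawn, from left to right, this step is a 1,3-dipolar cycloaddition of a nitrile oxide to an alkyne.

Take the left-hand molecule, `c1csc([C:1]#[N+:6][O-:4])c1`. A thiophene ring carries the atom C1 on the carbon next to sulfur. C1 is joined by a triple bond to N6, and N6 is joined by a single bond to O4. N6 is drawn with a plus sign and O4 with a minus sign. So this partner offers a chain of three atoms, with a carbon at one end and an oxygen at the other.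

Now the second molecule, `CC[C:5]#[C:3]C`. Its triple bond runs between C5 and C3. C5 carries an ethyl group and C3 carries a methyl group.

Then read the right-hand side, `CC[c:5]1[c:1](-c2cccs2)[n:6][o:4][c:3]1C`. Go around the new ring and you meet C5, C1, N6, O4 and C3, five atoms in all, with C3 joined back to C5. The thiophene ring stands on C1, the ethyl group on C5 and the methyl group on C3. Set the two sides next to each other and you see that two bonds form, C1-C5 and O4-C3. Each one joins an end of the three-atom chain to an end of the alkyne.

Two conventions come next. The level is B3LYP-D3(BJ)/def2-SVP in the gas phase, the energies are given in electronic energy and a barrier is counted from the complex of the two partners, unless something else is named. Bond orders are Wiberg bond orders in the IAO basis and charges are IAO charges.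

Where on the way does the transition state lie? The transition state comes at 23% of the stretch of the path in which the bonds change. At that point, read the pairs C1 and C5, then O4 and C3: 23% of the way along the stretch of the path in which the bonds change, the electronic energy at B3LYP-D3(BJ)/def2-SVP in the gas phase lies 18.4 kcal/mol above the complex of the two partners; C1-C5 measures 2.24 Å (bond order 0.25), O4-C3 measures 2.33 Å (0.19).

How far have the bond changes come at that saddle? Judged by how far the bond changes have come at the transition state, 19% on average (under 40% early, over 60% late), the transition state is early; the per cent of the stretch says where it lies on the way, which is another measure.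

How high is the barrier? The step has a barrier that comes to 18.4 kcal/mol above the complex of the two partners, in electronic energy at B3LYP-D3(BJ)/def2-SVP in the gas phase. Right beside it stands a barrier that comes to 20.5 kcal/mol above the complex of the two partners, in electronic energy at ωB97M-V/def2-TZVP//B3LYP-D3(BJ)/def2-SVP in the gas phase.

Along the path the bonds change in one stage.

Then go on along the stretch and read C1-C5 and O4-C3 once more: 97% of the way along the stretch of the path in which the bonds change, the electronic energy at B3LYP-D3(BJ)/def2-SVP in the gas phase lies 52.1 kcal/mol below the complex of the two partners; C1-C5 measures 1.50 Å (bond order 1.14), O4-C3 measures 1.47 Å (1.02).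

The point at 97% of that stretch is not the path's end: its energy stands 17.8 kcal/mol above the minimum at the product end of the path. The path as a whole shows a reaction energy of -69.9 kcal/mol between the minima at the two ends of the path, in electronic energy at B3LYP-D3(BJ)/def2-SVP in the gas phase.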